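`CCC[Si-:1](CCC)[S@H+:4]C`

Reading the drawing first: Si1 carries two propyl chains and S4, while S4 carries a methyl group and H4. Each propyl chain is joined to Si1 through its methylene end. The step as drawn: `CCC[Si-:1](CCC)[S@H+:4]C>>CCC[SiH:1](CCC)[S:4]C`. As drawn, from left to right, this step is a shift of a hydrogen from sulfur to silicon in the Lewis adduct of a silylene with a single thiol molecule, the second half of the insertion into the S-H bond, computed in the gas phase. On the left, Si1 bears a formal negative charge and S4 a formal positive charge, and H4 is bonded to S4 alone. The S4-H4 bond breaks and the Si1-H4 bond forms, with H4 passing from S4 to Si1. The product `CCC[SiH:1](CCC)[S:4]C` carries no formal charge: Si1 has four bonds, to two propyl carbons, S4 and the former H4, and S4 has two, to Si1 and the methyl carbon. As its zero a barrier has the reactant at its lowest located minimum; no structure was relaxed in a solvent model: each such model acts on the gas-phase geometries as they are; one level serves throughout, B3LYP-D3(BJ)/def2-SVP, and the energies are electronic. This step's barrier is 10.8 kcal/mol in the gas phase and 12.7 kcal/mol in a conductor-like polarizable continuum model of toluene, a shift of +1.9 kcal/mol with the change of medium. Across the 141 steps counted in this class, eight of ten shifts lie from +1.5 kcal/mol to +2.4 kcal/mol, around a median of +2.0 kcal/mol; this step, itself counted, lies within that span. Turning to a further step of this class, add 2.0 kcal/mol to the value in the gas phase, and the result estimates that step's barrier in the conductor-like model of toluene, in most cases within 0.5 kcal/mol, the span's greatest distance from the median; the margin tells how well the one medium's barrier can stand in for the other's, nothing on the continuum model's accuracy. For the step at hand, 10.8 kcal/mol plus 2.0 kcal/mol gives 12.8 kcal/mol; computed in the conductor-like model of toluene, the barrier is 12.7 kcal/mol, and that leaves 0.1 kcal/mol, inside the margin; with nothing added the gap would be 1.9 kcal/mol.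

How often such an estimate holds was counted on some computed cases of the class; for further cases it may hold less often.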